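`[N-:4]=[N+:2]=[O:9].O=C(OCc1ccccc1)[CH:8]=[CH2:7]`

The ring of atoms in which the bonds change has five members at the saddle point, N4, N2, O9, C7 and C8, and these labels stand in the reaction as drawn: `[N-:4]=[N+:2]=[O:9].O=C(OCc1ccccc1)[CH:8]=[CH2:7]>>O=C(OCc1ccccc1)[C@H:8]1[N:4]=[N:2][O:9][CH2:7]1`.

The step drawn here, read from left to right, is a 1,3-dipolar cycloaddition of nitrous oxide to an alkene.

Nitrous oxide is drawn as an unbranched chain of three atoms, with N4 at one end, N2 in the middle and O9 at the other end, and a double bond between each neighbouring pair. N4 carries the formal negative charge and N2 the formal positive charge, while O9 carries no formal charge. The alkene is benzyl acrylate. Its double bond joins C7, a methylene end with two hydrogens, to C8, which bears one hydrogen and the ester group. The carbonyl carbon of that group is bonded directly to C8, and its single-bonded oxygen carries a benzyl group, a methylene linked to an unsubstituted phenyl ring. None of the atoms of the ester group or the benzyl group bears a label.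

Each end of the three-atom chain meets one alkene carbon. O9-C7 forms as a new single bond, with the oxygen end on the methylene carbon, and N4-C8 forms as a new single bond, with the nitrogen end on the ester-bearing carbon. O9-N2 drops to a single bond, and C7-C8 drops to a single bond. The bond between N4 and N2 is drawn double on both sides of the arrow.

The product is a new ring of five atoms as drawn, and it carries no formal charge. O9 now bridges N2 and C7, and C8, bearing N4, the ester group and one hydrogen, is a stereocentre drawn in one configuration.

B3LYP-D3(BJ)/def2-SVP, gas phase, for energies, geometries and harmonic frequencies alike; in this class two molecules meet at the saddle point, and both barriers count from the separated molecules. The energy that vibrations keep at absolute zero, the zero-point energy, differs between starting point and saddle point: that difference is added. 23.1 kcal/mol in electronic energy, 24.0 kcal/mol with zero-point energy: a correction of +0.9 kcal/mol. Four in five of 76 counted reactions of the class show a correction from +0.5 kcal/mol to +1.1 kcal/mol, median +0.8 kcal/mol. Adding 0.8 kcal/mol to the electronic barrier of each of these reactions gave the one with zero-point energy to within 0.3 kcal/mol in at least four cases in five: the margin to keep. Here: 23.1 kcal/mol plus 0.8 kcal/mol makes 23.9 kcal/mol, against 24.0 kcal/mol computed: 0.1 kcal/mol apart, inside the margin.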